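Look first at what sits on the reacting atoms in `COC(=O)[C:7](C#N)=[N+:5]=[N-:8].N#CC[CH:6]=[CH2:3]>>COC(=O)[C@:7]1(C#N)[N:5]=[N:8][CH2:3][C@@H:6]1CC#N`. C7 is the diazo carbon, and besides N5 it carries two groups: a methyl ester and a cyano group. N5 is the central nitrogen of the diazo unit and N8 is the terminal one; as drawn, N5 bears the formal plus charge and N8 the formal minus. What about the partner? It is a four-carbon chain with a terminal alkene. C3 is the methylene end, with two hydrogens and no substituent, and C6 is the inner alkene carbon, with one hydrogen and a cyanomethyl group. You therefore meet a cyano group on both sides: directly on C7 in the diazo compound, and behind a methylene on C6 in the alkene.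

Which atoms link up? Read the product. C7 is bonded to C6, and N8 is bonded to C3, so the diazo carbon goes to the substituted alkene carbon and the terminal nitrogen goes to the methylene end. Two bonds form, both in the same step. Now walk round the product: C7, N5, N8, C3, C6 and back to C7. That is a five-membered ring, and N5 and N8 are joined by a double bond in it, as they are in the drawn diazo compound. C7 has become a quaternary carbon holding the ester, the cyano group, N5 and C6. C6 keeps its cyanomethyl group, and the product as drawn has two stereocentres, C7 and C6. At the saddle point the reacting atoms form a ring of five atoms, and the ester carbonyl group is s-trans to the reacting C7-N5 double bond. How high is this step?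

Energies are electronic, at B3LYP-D3(BJ)/def2-SVP; the barrier is counted from the complex of the two partners; each number in a solvent rests on single points at the gas-phase geometries and is set against the gas phase; 0.5 kcal/mol or less counts as about the same. The calculation finds a barrier of 23.9 kcal/mol in the gas phase. With the conductor-like model, acetonitrile lowers the barrier by 0.4 kcal/mol; toluene lowers it by 0.2 kcal/mol: both count as about the same as in the gas phase. With SMD, acetonitrile lowers the barrier by 1.1 kcal/mol; toluene lowers it by 0.3 kcal/mol: the second counts as about the same as in the gas phase. The two continuum models part most for acetonitrile: SMD gives a barrier 0.7 kcal/mol lower than the conductor-like model. By charge is meant the IAO charge. The labelled atoms are C7, N5 and N8 of the diazo unit and C6 and C3 of the alkene: C7-C6 and N8-C3 form, and C7-N5 and C6-C3 each drop to a single bond. Signs aside, the labelled atoms bear 0.24 e less charge at the transition state than at the reactant end of the path. Take 100 steps computed alike whose labelled atoms bear over 0.10 e less charge, signs aside, at the transition state: acetonitrile in the conductor-like model lowers the barrier in 31 of them, leaves it about the same in 36 and raises it in 33; this step is among the 36 with about the same barrier; in SMD acetonitrile lowers this step's barrier.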